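`[CH:9]#[N+:7][CH2-:4].COC[N:1]=[CH2:2]>>COC[N:1]1[CH2:4][N:7]=[CH:9][CH2:2]1`

`[CH:9]#[N+:7][CH2-:4].C1CC1[N:1]=[CH2:2]>>C1CC1[N:1]1[CH2:4][N:7]=[CH:9][CH2:2]1`

The pair shown is made of two reactions of a single class: from left to right as drawn, a 1,3-dipolar cycloaddition of a nitrile ylide to an imine each time.

The methoxymethyl member and the cyclopropyl member share one partner on the left-hand side: the nitrile ylide, its atoms joined in the sequence C9, N7, C4. Beside it stands an imine with its double bond between N1 and C2. The right-hand side is one molecule, a five-membered ring of N1, C4, N7, C9 and C2. Two bonds form: C9-C2 and C4-N1. The C2-N1 double bond drops to a single bond. The triple bond of the ylide stands as a carbon-nitrogen double bond in the ring, and the formal charges of the ylide are gone. One group is changed: a methoxymethyl group in the methoxymethyl member, a cyclopropyl group in the cyclopropyl member. On each side it sits directly on N1, an atom whose bonds change: the imine nitrogen on the left, the ring nitrogen on the right.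

One definition serves both members: right-hand side less left-hand side, taken between the separate, relaxed molecules of the two sides; lower means more negative or less positive, and a lower member is named only where the two differ by more than 1.0 kcal/mol; neither the kind of energy nor the level changes: each number is an electronic reaction energy at B3LYP-D3(BJ)/def2-SVP; structures are not part of the comparison: reactants and products are the gas-phase ones in both media.

The reaction energies in the gas phase are -65.2 kcal/mol (the methoxymethyl member) and -61.7 kcal/mol (the cyclopropyl member): the methoxymethyl member is lower in reaction energy by 3.5 kcal/mol.

For the reaction energy in a conductor-like polarizable continuum model of acetonitrile the calculation returns -63.7 kcal/mol for the methoxymethyl member and -59.9 kcal/mol for the cyclopropyl member; the two differ by 3.8 kcal/mol, with the methoxymethyl member the lower.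

The difference, the cyclopropyl member's reaction energy less the methoxymethyl member's, is itself a reaction energy: that of a formal exchange, the cyclopropyl member's reaction run forwards and the methoxymethyl member's run backwards.

As the medium changes, the methoxymethyl member's reaction energy shifts by +1.5 kcal/mol, the cyclopropyl member's by +1.8 kcal/mol; the difference was +3.5 kcal/mol and becomes +3.8 kcal/mol: a change of 0.3 kcal/mol.

The count for this class covers 41 pairs built from 41 reactions: one reaction energy shifts by 1.6 kcal/mol and a pair's difference by 0.4 kcal/mol (median sizes); in eight pairs out of ten the difference changes by 0.8 kcal/mol at most; ranking is possible in the gas phase for 35 pairs: in the conductor-like model of acetonitrile the ranking comes out the same in 35, opposite in none, too close to call in none; this pair is part of that count.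

For a pair of the class that was not counted, carry the difference in the gas phase over unchanged; eight times out of ten the difference in the conductor-like model of acetonitrile lies within 0.8 kcal/mol of that; the ranking is kept in 35 of 35 ranked pairs; single reaction energies are shifted at least twice as much, 1.6 kcal/mol against 0.4 kcal/mol in the median; agreement between the two settings is counted; the accuracy of the continuum model is a separate matter.

For this pair the rule is off by 0.3 kcal/mol, a miss within the 0.8 kcal/mol that covers eight pairs in ten; and the methoxymethyl member keeps the lower reaction energy from the gas phase to the conductor-like model of acetonitrile.

How often such an estimate holds was counted on some computed cases of the class; for further cases it may hold less often.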